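Which bonds change in the step `CO[C@H]1[C@@H](C)[C@H:4]2[N:2]=[N:3][C@@H:9]1[CH:8]=[N:7]2>>CO[C@H]1[C@@H](C)[CH:4]=[N:7][CH:8]=[CH:9]1.[N:3]#[N:2]`, and how high is its barrier?

As drawn, from left to right, this step is a retro-Diels-Alder loss of dinitrogen from the bridged adduct of an azine and an alkene or allene.

C9-N3 and N2-C4 are the two bonds that have to break, and the drawing has none to be made between atoms that start unbonded. The reactant is a bridged bicyclic molecule: C4 and C9 are its bridgeheads, each bearing one hydrogen, and three bridges of two atoms each join them. One bridge is N2 and N3, linked by a nitrogen-nitrogen double bond, with N2 on C4 and N3 on C9. The second is N7 and C8, linked by a carbon-nitrogen double bond, with N7 on C4 and C8 on C9. The third is a pair of saturated ring carbons: the one on C4 carries a methyl group, the one on C9 a methoxy group. N3-N2 rises to a triple bond and leaves as dinitrogen. In the six-membered ring left behind, C4-N7 rises to a double bond, C9-C8 rises to a double bond and N7-C8 drops to a single bond. C4 and C9 each now bear one hydrogen on a ring double bond.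

The class here is one where one molecule passes through the saddle point; the barriers stand above the reactant at its lowest located minimum, and B3LYP-D3(BJ)/def2-SVP, gas phase, supplied energies, geometries and harmonic frequencies. The zero-point energy is the vibrational energy left at absolute zero; the saddle point's share less the starting point's is added to the electronic barrier. This step's barrier is 7.0 kcal/mol in electronic energy and 5.1 kcal/mol with zero-point energy: a correction of -1.9 kcal/mol. With 562 of the class's steps counted the median correction is -1.9 kcal/mol; four in five range from -2.0 kcal/mol to -1.7 kcal/mol; the step told here lies inside that range. Taking 1.9 kcal/mol off the electronic barrier of each of these steps gave the one with zero-point energy to within 0.2 kcal/mol in at least four cases in five: the margin to keep. Here: 7.0 kcal/mol less 1.9 kcal/mol leaves 5.1 kcal/mol, against 5.1 kcal/mol computed: 0.0 kcal/mol apart, inside the margin.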